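`Br[C:8]#[N+:4][O-:9].C[C:1](C)=[S:3]`

Let us put C1 at the centre of the board: it is the one position we vary. On C1 we keep one methyl group and try four groups beside it: methyl, oxazol-2-yl, ethyl and methoxymethyl. We draw the methyl member in full: `Br[C:8]#[N+:4][O-:9].C[C:1](C)=[S:3]>>C[C:1]1(C)[O:9][N:4]=[C:8](Br)[S:3]1`. All four members share the other partner, `[O-:9][N+:4]#[C:8]Br`, with bromine on C8.

Two bonds form in every member, C8-S3 and O9-C1. S3-C1 drops to a single bond, and the product carries C8-N4 as a double bond. The drawn product holds a ring of five atoms: C1, O9, N4, C8 and S3. At the transition state the reacting atoms form a ring of five atoms too.

Now, where does the variation sit? The group stands directly on a reacting atom, the atom that takes up O9. As drawn, three members put a saturated carbon on C1: methyl, ethyl and methoxymethyl. Of these, methoxymethyl carries an ether oxygen one carbon out from C1. The oxazol-2-yl member, `C[C:1](=[S:3])c1ncco1`, forms a group of its own: it puts a ring carbon on C1, and that carbon is bonded to both the nitrogen and the oxygen of its ring.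

So we have two questions on the board. How high is the barrier for each group, and which other quantity changes from member to member along with it?

For the energies, barriers are counted from the separated molecules; unless something else is named they are given in electronic energy, in the gas phase, at ωB97M-V/def2-TZVP//B3LYP-D3(BJ)/def2-SVP. We begin with one member from each of our groups: the barrier in electronic energy above the separated molecules at ωB97M-V/def2-TZVP//B3LYP-D3(BJ)/def2-SVP in the gas phase for the oxazol-2-yl member, 4.2 kcal/mol, is higher than that for the methyl member, 3.1 kcal/mol. Then we set the remaining two side by side: the barrier in electronic energy above the separated molecules at ωB97M-V/def2-TZVP//B3LYP-D3(BJ)/def2-SVP in the gas phase for the ethyl member, 3.3 kcal/mol, and that for the methoxymethyl member, 3.0 kcal/mol, are about the same. Over the whole series we have a range of 1.2 kcal/mol between the lowest and the highest value of the barrier in electronic energy above the separated molecules at ωB97M-V/def2-TZVP//B3LYP-D3(BJ)/def2-SVP in the gas phase in the series.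

Let us take one quantity at a time, beginning with the overall energy change. Here we find, in rising order of the reaction energy in electronic energy between the separate, relaxed molecules of the two sides at ωB97M-V/def2-TZVP//B3LYP-D3(BJ)/def2-SVP in the gas phase: the ethyl member, -55.3 kcal/mol, and the methoxymethyl member, -55.0 kcal/mol, and the methyl member, -54.4 kcal/mol, about the same; the oxazol-2-yl member, -50.1 kcal/mol.

Next we turn to the transition state itself, and we fix our terms: the charges are IAO charges and the bond orders are of Wiberg's kind, in the IAO basis, at B3LYP-D3(BJ)/def2-SVP. How far along the path does the saddle point lie? In the calculation, the transition state is early in all four members.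

How far apart are the atoms of each new bond at that point? We start on the sulfur side, with C8-S3. The optimised structures give, in rising order of the length of C8-S3 at the transition state: the oxazol-2-yl member, 2.43 Å; the ethyl member, 2.51 Å, and the methyl member, 2.52 Å, and the methoxymethyl member, 2.53 Å, about the same.

Now the oxygen side, with O9-C1, the bond that closes onto the carbon bearing our group. For this one we have, in rising order of the length of O9-C1 at the transition state: the methoxymethyl member, 2.39 Å, and the methyl member, 2.41 Å, about the same; the ethyl member, 2.45 Å; the oxazol-2-yl member, 2.56 Å.

That leaves the charge on the sulfur atom, the atom that begins the reaction doubly bonded to C1. Here the computed values run, in rising order of the charge on S3 at the transition state: the ethyl member, -0.10 e, and the methyl member, -0.10 e, and the methoxymethyl member, -0.09 e, about the same; the oxazol-2-yl member, 0.00 e.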